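Notes on a pair of reactions: `C=CC[N+:5](=[CH2:4])[O-:6].CCO[C:3]#[CH:9]>>C=CC[N:5]1[CH2:4][CH:9]=[C:3](OCC)[O:6]1` and `C=CC[N+:5](=[CH2:4])[O-:6].C[C:3]#[CH:9]>>C=CC[N:5]1[CH2:4][CH:9]=[C:3](C)[O:6]1`.

Taken from left to right as drawn, the one reaction is a 1,3-dipolar cycloaddition of a nitrone to an alkyne and so is the other.

Same in the ethoxy member and the methyl member: the nitrone on the left-hand side, with an allyl group on N5, N5 double-bonded to the methylene carbon C4, and O6 attached to N5. N5 carries the positive formal charge and O6 the negative one. Its partner on the left is a terminal alkyne, C3 triple-bonded to C9, with a hydrogen on C9. The right-hand side of each member is one neutral molecule with a five-membered ring running N5, C4, C9, C3, O6. Two bonds form, alike in both members: C4-C9 and O6-C3. C4-N5 drops to a single bond, and C9-C3 drops from a triple to a double bond. The two formal charges are gone.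

The changed group is the one on C3: an ethoxy group, bonded through its oxygen, in the ethoxy member, and a methyl group in the methyl member. On the left-hand side it sits on the alkyne carbon C3, on the right-hand side on the ring carbon C3. In both members and on both sides it stands directly on an atom whose bonds change, next to C9 and, on the right-hand side, next to O6 as well.

Which member has the lower, that is the more negative, reaction energy is said only for differences above 1.0 kcal/mol; the level B3LYP-D3(BJ)/def2-SVP and electronic energy are common to the four reaction energies; right-hand side less left-hand side, taken between the separate, relaxed molecules of the two sides: that is either member's reaction energy; reactants and products keep their gas-phase structures, and the solvent model is applied to these in a single-point calculation.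

The ethoxy member has a reaction energy of -59.5 kcal/mol in the gas phase, the methyl member one of -51.6 kcal/mol: the ethoxy member is lower in reaction energy by 7.9 kcal/mol.

In a conductor-like polarizable continuum model of toluene the ethoxy member shows a reaction energy of -56.2 kcal/mol, the methyl member one of -48.6 kcal/mol, so that the ethoxy member lies 7.6 kcal/mol lower.

On paper, the methyl member's reaction forwards and the ethoxy member's backwards add up to an exchange, whose energy is the methyl member's reaction energy less the ethoxy member's.

From the gas phase to the conductor-like model of toluene, +3.3 kcal/mol is the shift of the ethoxy member's reaction energy and +3.0 kcal/mol that of the methyl member's; with its sign, the difference is +7.9 kcal/mol before and +7.6 kcal/mol after the change, 0.3 kcal/mol apart.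

From 307 reactions of this class 301 pairs were formed and counted: the median sizes are 2.9 kcal/mol for the shift of a reaction energy and 0.2 kcal/mol for the change of a difference; in eight pairs out of ten the change stays at 0.5 kcal/mol or less; for the 193 pairs that can be ranked in the gas phase, the ranking in the conductor-like model of toluene is the same in 183, reversed in none and too close to call in 10; that count includes this pair.

For one more pair from the class, the difference in the gas phase is kept as the estimate in the conductor-like model of toluene, with 0.5 kcal/mol either way covering eight cases out of ten; the lower member stays the lower in 183 of 193 pairs that can be ranked; for a single reaction energy the median shift is 2.9 kcal/mol, two times the difference's 0.2 kcal/mol or more; the accuracy of the continuum model is not what these counts test.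

In this pair the difference changes by 0.3 kcal/mol, within the rule's 0.5 kcal/mol; the ranking is the same both times: the ethoxy member lies lower in the gas phase and in the conductor-like model of toluene.

How often such an estimate holds was counted on some computed cases of the class; for further cases it may hold less often.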